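`C[C:6]#[N+:3][CH-:1]/[C:9](C)=[N:7]/c1cccc(F)c1`

A methyl group sits on C6, a second methyl group on C9 and a meta-fluorophenyl group on N7 in the reaction `C[C:6]#[N+:3][CH-:1]/[C:9](C)=[N:7]/c1cccc(F)c1>>C[c:6]1[n:3][cH:1][c:9](C)[n:7]1-c1cccc(F)c1`. The step drawn here, read from left to right, is a ring closure of a C-imidoyl nitrile ylide to an imidazole. In the reactant, C6 is joined to N3 by a triple bond, and N3 bears a formal positive charge. C1, bonded to N3 and C9, carries one hydrogen and a formal negative charge. C9 is joined to N7 by a double bond. The open chain runs from C6 to N7 through five atoms, and its two end atoms share no bond. C6-N7 forms and closes a five-membered ring. Read from a Kekulé form of the imidazole, C6-N3 drops to a double bond, C1-C9 rises to a double bond and C9-N7 drops to a single bond. The formal charges on N3 and C1 are absent from the drawn product, which is neutral. N7 has three carbon neighbours there: C6, C9 and the attached carbon of the aryl ring. The zero of every barrier is the reactant at its lowest located minimum; the level is B3LYP-D3(BJ)/def2-SVP throughout, and the kind of energy is electronic; nothing was optimised in a solvent model: the gas-phase geometries are kept, and the energy in such a model is computed on them as they are. From the gas phase to a conductor-like polarizable continuum model of acetonitrile this step's barrier goes from 1.5 kcal/mol to 2.7 kcal/mol; the shift with the change of medium is +1.2 kcal/mol. In the class as counted, 64 steps, the shift of the barrier has +0.9 kcal/mol as its median and +0.4 kcal/mol to +1.3 kcal/mol as the span of eight in ten; this step, itself counted, lies within that span. Turning to a further step of this class, the barrier in the conductor-like model of acetonitrile is estimated as the one in the gas phase plus 0.9 kcal/mol, in most cases within 0.5 kcal/mol (so far does the span reach from its median); no error of a continuum model is in that margin, only the spread of the shift; at 0.5 kcal/mol the margin is over half of the median's 0.9 kcal/mol: the rule says which way the barrier shifts rather than how far. With this step's own numbers the rule reads 1.5 kcal/mol plus 0.9 kcal/mol, or 2.4 kcal/mol, beside 2.7 kcal/mol computed in the conductor-like model of acetonitrile; the gap, 0.3 kcal/mol, lies inside the margin; had nothing been added, 1.2 kcal/mol would lie between the two.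

How often such an estimate holds was counted on some computed cases of the class; for further cases it may hold less often.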